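`CC(=O)c1ccc(C[S:4]C)cc1.[CH3:7][Br:1]`

In the sulfide, S4 sits between a methyl group and a methylene group, and that methylene links it to a benzene ring that carries an acetyl group in the para position. In the other partner, C7 is a methyl carbon whose only other heavy neighbour is Br1. The reaction as drawn is `CC(=O)c1ccc(C[S:4]C)cc1.[CH3:7][Br:1]>>CC(=O)c1ccc(C[S@+:4](C)[CH3:7])cc1.[Br-:1]`. The step drawn here, read from left to right, is a bimolecular alkylation of a sulfide by an alkyl halide to a sulfonium salt. S4-C7 forms and C7-Br1 breaks. S4 thereby comes to carry three carbon groups and a formal positive charge, and Br1 appears as bromide.

From these structures one would expect S4 to attack C7 from the side opposite Br1. The forecaster reasoned that this substitution at a saturated carbon would pass through one transition state with no intermediate. It expected S4-C7 and C7-Br1 to change together. The forecaster reasoned that charge would grow from neutral partners along the path and that the transition state should still keep a symmetric arrangement. It concluded that the transition state would be central. The forecaster thought that the para acetyl group should reduce the nucleophilicity of S4 only mildly because a methylene stands between them. It reasoned that a methyl carbon and a good leaving group should both help the attack. The forecaster inferred its figure for the barrier from these points.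

Unless something else is named, an energy here is an electronic energy at B3LYP-D3(BJ)/ma-def2-SVP (with p functions on hydrogen) in a conductor-like polarizable continuum model of acetonitrile, and a barrier is counted from the complex of the two partners; the geometries were optimised in that medium too. The bond orders are of Wiberg's kind, in the IAO basis.

Where does the transition state lie? The transition state lies at 47% of the stretch of the path in which the bonds change. For S4-C7 and C7-Br1, 47% into the stretch of the path in which the bonds change, the electronic energy at B3LYP-D3(BJ)/ma-def2-SVP (with p functions on hydrogen) in a conductor-like polarizable continuum model of acetonitrile stands at 13.1 kcal/mol above the complex of the two partners; S4-C7 is 2.43 Å long (bond order 0.41), C7-Br1 is 2.45 Å long (0.50). The climb to this point comes out as a barrier of 18.6 kcal/mol in electronic energy above the complex of the two partners at ωB97M-V/def2-TZVP//B3LYP-D3(BJ)/ma-def2-SVP (with p functions on hydrogen) in a conductor-like polarizable continuum model of acetonitrile. The same climb also appears as a barrier of 13.1 kcal/mol in electronic energy above the complex of the two partners at B3LYP-D3(BJ)/ma-def2-SVP (with p functions on hydrogen) in a conductor-like polarizable continuum model of acetonitrile. The blind forecast of 22.0 kcal/mol for the barrier in electronic energy above the complex of the two partners at B3LYP-D3(BJ)/ma-def2-SVP (with p functions on hydrogen) in a conductor-like polarizable continuum model of acetonitrile was 8.9 kcal/mol too high. As to the place of the saddle point on the path, the blind forecast that the transition state would be central holds: judged by how far the bond changes have come at the transition state, 45% on average (under 40% early, over 60% late), the transition state is central; the per cent of the stretch says where it lies on the way, which is another measure.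

Each changing bond has its own mark on the path. S4-C7 is half changed at 54% of the stretch of the path in which the bonds change. C7-Br1 is half changed at 47% of that stretch. The sequence of the two bond changes: the blind forecast that the two bonds would change together along the path is one that the numbers lean against: they put the breaking of C7-Br1 ahead of the forming of S4-C7, though not by enough on every measure for a firm call. Regarding the form of the whole path, the forecast that the path would run in one stage holds: the path has a single stage.

Next, for S4-C7 and C7-Br1, 96% into the stretch of the path in which the bonds change, the electronic energy at B3LYP-D3(BJ)/ma-def2-SVP (with p functions on hydrogen) in a conductor-like polarizable continuum model of acetonitrile stands at 2.7 kcal/mol below the complex of the two partners; S4-C7 is 1.92 Å long (bond order 0.91), C7-Br1 is 2.91 Å long (0.07). At 96% of that stretch the path is not yet at its end: the energy there lies 6.1 kcal/mol above the minimum at the product end of the path. The calculation gives a -8.8 kcal/mol reaction energy in electronic energy between the minima at the two ends of the path at B3LYP-D3(BJ)/ma-def2-SVP (with p functions on hydrogen) in a conductor-like polarizable continuum model of acetonitrile.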